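`CC(=O)[C:6]#[N+:5][O-:8].C[Se][CH:3]=[CH2:4]`

Two bonds have to be made in this step: C6-C3 forms between the nitrile oxide carbon and the selenium-bearing carbon of the alkene, and O8-C4 forms between the oxide oxygen and the methylene end. No bond is broken outright. The partners are `CC(=O)[C:6]#[N+:5][O-:8]` and `C[Se][CH:3]=[CH2:4]`, and the ring compound they give is `C[Se][C@@H:3]1[C:6](C(C)=O)=[N:5][O:8][CH2:4]1`; at the saddle point the reacting atoms form a ring of five atoms. How high is the barrier of this single saddle point, and how does the answer depend on the kind of energy quoted and on the point from which the count starts?

A convention is needed before any figure is given: unless something else is named, an energy here is an electronic energy at ωB97M-V/def2-TZVP on geometries from B3LYP-D3(BJ)/def2-SVP in the gas phase, and a barrier is counted from the separated molecules. On these terms the calculation yields a barrier in electronic energy above the separated molecules at ωB97M-V/def2-TZVP//B3LYP-D3(BJ)/def2-SVP in the gas phase that comes to 12.0 kcal/mol.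

What happens as the kind of energy is changed? With the vibrational ground state included, going from electronic energy to electronic energy with zero-point energy at B3LYP-D3(BJ)/def2-SVP in the gas phase moves the barrier, counted from the separated molecules, by 0.6 kcal/mol, which counts as about the same. The enthalpy of activation is the difference in heat content between the transition state and the chosen starting point, thermal contributions included. For this quantity, going from electronic energy to enthalpy at B3LYP-D3(BJ)/def2-SVP in the gas phase moves the barrier, counted from the separated molecules, by 0.2 kcal/mol, which counts as about the same. The free energy is another matter: going from electronic energy to free energy (harmonic, 1 atm) at B3LYP-D3(BJ)/def2-SVP in the gas phase raises the barrier, counted from the separated molecules, by 13.2 kcal/mol. If the low modes are treated after Grimme, going from electronic energy to free energy (low modes after Grimme, 1 atm) at B3LYP-D3(BJ)/def2-SVP in the gas phase raises the barrier, counted from the separated molecules, by 13.9 kcal/mol. The standard state also enters, and with the harmonic treatment at the other standard state the computed result is a barrier in free energy (harmonic, 1 M) above the separated molecules at ωB97M-V/def2-TZVP//B3LYP-D3(BJ)/def2-SVP in the gas phase that comes to 23.3 kcal/mol.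

From where is the barrier counted? A second starting point is open to two molecules that meet. For the same saddle point the optimised structures lead to a barrier in electronic energy above the complex of the two partners at ωB97M-V/def2-TZVP//B3LYP-D3(BJ)/def2-SVP in the gas phase that comes to 17.4 kcal/mol. The corresponding free energy is a barrier in free energy (harmonic, 1 M) above the complex of the two partners at ωB97M-V/def2-TZVP//B3LYP-D3(BJ)/def2-SVP in the gas phase that comes to 19.4 kcal/mol. As for the distance between the two zeros on the geometry level itself, counted from the complex of the two partners the barrier in electronic energy at B3LYP-D3(BJ)/def2-SVP in the gas phase is 7.8 kcal/mol higher than counted from the separated molecules. The depth of the complex is no sharp number here: in a double-zeta basis close partners borrow each other's basis functions, and that lowers both the complex and the transition state by a few kcal/mol against the separated molecules.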